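`COC(=O)Oc1ccc(/[N:9]=[CH:1]/[C:7](C)=[N+:4]=[N-:3])cc1`

How high is the barrier for closing a diazo imine to a triazole when one group on the benzene ring is exchanged, and which other quantity changes from member to member along with that barrier?

The one position that varies is the carbon of the benzene ring opposite the carbon that carries N9, and five groups are tried there: methoxycarbonyloxy, ethyl, 2-pyridyl, isopropyl and a saturated ring with two oxygens. Everything else in the five reactants is shared. The benzene ring sits on N9, N9 is double-bonded to C1, and C1 bears one hydrogen and is joined to C7. C7 carries a methyl group and the diazo unit, with N4 bonded to C7, a formal positive charge on N4 and a formal negative charge on N3 at the open end. The methoxycarbonyloxy member shows the labelled change: `COC(=O)Oc1ccc(/[N:9]=[CH:1]/[C:7](C)=[N+:4]=[N-:3])cc1>>COC(=O)Oc1ccc(-[n:9]2[cH:1][c:7](C)[n:4][n:3]2)cc1`.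

The bond list is common to all five. N9 and N3 stand at the two ends of the chain N9, C1, C7, N4, N3, and N9-N3 forms, closing that chain on itself. As drawn, no bond breaks. C1-C7 rises to a double bond and N9-C1 and C7-N4 drop to single bonds, while N4 and N3 both end up as ring atoms. Each product holds a five-membered triazole ring joined to the benzene ring, as in `COC(=O)Oc1ccc(-n2cc(C)nn2)cc1`.

What differs lies outside the reacting chain, on the benzene ring attached to N9. The drawn structures allow two groupings. The first goes by the atom that binds the group to the benzene ring. In the methoxycarbonyloxy member `COC(=O)Oc1ccc(/N=C/C(C)=[N+]=[N-])cc1` that atom is an oxygen, and behind it stands a carbonyl carbon with a second oxygen and a methyl group. The other four bind through carbon. The ethyl member `CCc1ccc(/N=C/C(C)=[N+]=[N-])cc1` and the isopropyl member `CC(/C=N/c1ccc(C(C)C)cc1)=[N+]=[N-]` use a saturated carbon of an open alkyl group. The member with the saturated ring, `CC(/C=N/c1ccc(C2OCCO2)cc1)=[N+]=[N-]`, uses a saturated carbon that bears both ring oxygens. The 2-pyridyl member `CC(/C=N/c1ccc(-c2ccccn2)cc1)=[N+]=[N-]` uses a carbon of a second six-membered ring, right next to the nitrogen of that ring.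

The second grouping goes by composition. The ethyl and isopropyl groups hold carbon and hydrogen alone, whereas the other three groups also hold oxygen or nitrogen. Two questions are open at this stage. Do the barriers separate along either grouping, and does any quantity other than the barrier separate the members too?

The height of the barrier comes next. Unless something else is named, an energy here is an electronic energy at ωB97M-V/def2-TZVP on geometries from B3LYP-D3(BJ)/def2-SVP in the gas phase, and a barrier is counted from the minimum at the reactant end of the path. In rising order of the barrier in electronic energy above the minimum at the reactant end of the path at ωB97M-V/def2-TZVP//B3LYP-D3(BJ)/def2-SVP in the gas phase: the methoxycarbonyloxy member, 8.7 kcal/mol, and the 1,3-dioxolan-2-yl member, 8.9 kcal/mol, and the 2-pyridyl member, 8.9 kcal/mol, and the ethyl member, 8.9 kcal/mol, and the isopropyl member, 8.9 kcal/mol, about the same. Across the five members the calculation leaves a range of 0.2 kcal/mol between the lowest and the highest value of the barrier in electronic energy above the minimum at the reactant end of the path at ωB97M-V/def2-TZVP//B3LYP-D3(BJ)/def2-SVP in the gas phase in the series.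

Which other quantity changes from member to member along with the barrier? The reaction energy is the one to take up now, with the triazole product at one end of the path and the open diazo imine at the other. In rising order of the reaction energy in electronic energy between the minima at the two ends of the path at ωB97M-V/def2-TZVP//B3LYP-D3(BJ)/def2-SVP in the gas phase: the ethyl member, -26.6 kcal/mol, and the isopropyl member, -26.6 kcal/mol, and the 2-pyridyl member, -26.2 kcal/mol, and the methoxycarbonyloxy member, -26.2 kcal/mol, and the 1,3-dioxolan-2-yl member, -26.1 kcal/mol, about the same.

A second quantity lies in the saddle point itself. How far has the ring closure come there, and does that distance vary with the group on the benzene ring? Bond orders are Wiberg bond orders in the IAO basis, at B3LYP-D3(BJ)/def2-SVP. The transition state is early in all five members. The new bond N9-N3 is the one to read in each member, and the two groupings of the drawn structures give a convenient way to set the lengths out. Among the three groups that hold oxygen or nitrogen, the calculation reports N9-N3 measuring 2.30 Å at the transition state of the methoxycarbonyloxy member, N9-N3 measuring 2.30 Å at the transition state of the 2-pyridyl member and N9-N3 measuring 2.30 Å at the transition state of the 1,3-dioxolan-2-yl member. The two groups of carbon and hydrogen alone come with N9-N3 measuring 2.31 Å at the transition state of the ethyl member and N9-N3 measuring 2.31 Å at the transition state of the isopropyl member.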